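`O=c1o[c:2](C(F)(F)F)[cH:7][cH:6][cH:1]1.FC(F)(F)[C:4]#[CH:9]`

A trifluoromethyl group sits on C2, which is bonded to the ring oxygen of the pyrone. C1, on the other side of the ring, carries one hydrogen and is bonded to the carbonyl carbon. C6 and C7 link C1 to C2 along the remaining side of the ring. The alkyne has a second trifluoromethyl group on C4, and its other carbon, C9, carries one hydrogen. The step as drawn is `O=c1o[c:2](C(F)(F)F)[cH:7][cH:6][cH:1]1.FC(F)(F)[C:4]#[CH:9]>>O=C1O[C@@:2]2(C(F)(F)F)[CH:7]=[CH:6][C@@H:1]1[CH:9]=[C:4]2C(F)(F)F`. As drawn, from left to right, this step is a Diels-Alder reaction of a 2-pyrone with an alkyne. C1-C9 and C2-C4 form in this step, C4-C9 drops from a triple to a double bond, C1-C6 and C2-C7 drop to single bonds, and C6-C7 rises to a double bond. The ring oxygen and the carbonyl carbon end up as a bridge between C2 and C1.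

The forecaster reasoned that the step would pass over a single saddle in one stage, since nothing would break. The forecaster argued that both partners would be electron-poor, which would give a weak match. The forecaster thought that loss of linearity at both alkyne carbons would add to the cost, and that the pyrone would also pay for lost delocalization. It reasoned that all this would push the barrier up. The forecaster expected C1-C9 to change before C2-C4. It reasoned that C1 and C9 would make the freer pair, since each would carry only hydrogen. The trifluoromethyl groups on C2 and C4 should repel each other, and that contact should form later. The forecaster argued that the cost of pyramidalizing the ring carbons and bending the alkyne would place the transition state centrally.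

By bond order is meant the Wiberg bond order in the IAO basis. Barriers are counted from the complex of the two partners; unless something else is named they are given in electronic energy, in the gas phase, at B3LYP-D3(BJ)/def2-SVP. Where on the path does the transition state lie? The transition state comes at 40% of the stretch of the path in which the bonds change. For the atoms C1, C9, C2 and C4, at 40% of the stretch of the path in which the bonds change the electronic energy at B3LYP-D3(BJ)/def2-SVP in the gas phase is 25.8 kcal/mol above the complex of the two partners, with C1-C9 at 2.17 Å (bond order 0.35), C2-C4 at 2.35 Å (0.28). The blind forecast that the transition state would be central does not hold: judged by how far the bond changes have come at the transition state, 32% on average (under 40% early, over 60% late), the transition state is early; the per cent of the stretch says where it lies on the way, which is another measure.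

The calculation assigns this saddle a barrier of 28.5 kcal/mol in electronic energy above the complex of the two partners at ωB97M-V/def2-TZVP//B3LYP-D3(BJ)/def2-SVP in the gas phase. The path's own profile has a barrier of 25.8 kcal/mol in electronic energy above the complex of the two partners at B3LYP-D3(BJ)/def2-SVP in the gas phase. The blind forecast of 29.0 kcal/mol for the barrier in electronic energy above the complex of the two partners at B3LYP-D3(BJ)/def2-SVP in the gas phase came out 3.2 kcal/mol too high. The blind forecast that the path would run in one stage holds: the path runs in one stage. On the sequence of the bond changes, the forecast that C1-C9 would change before C2-C4 along the path has the numbers leaning its way: they put C1-C9 ahead, though not by enough on every measure for a firm call.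

Then, for C1, C9, C2 and C4, at 99% of the stretch of the path in which the bonds change the electronic energy at B3LYP-D3(BJ)/def2-SVP in the gas phase is 18.6 kcal/mol below the complex of the two partners, with C1-C9 at 1.57 Å (bond order 0.96), C2-C4 at 1.71 Å (0.90). At 99% of that stretch the path is not yet at its end: the energy there lies 15.2 kcal/mol above the minimum at the product end of the path. The calculation gives a reaction energy of -33.8 kcal/mol in electronic energy between the minima at the two ends of the path at B3LYP-D3(BJ)/def2-SVP in the gas phase.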